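In the step `C1[N:7](CCN2C(=O)c3ccccc3C2=O)CCc2c1cccc2.C=C[CH2:4][Br:5]>>C=C[CH2:4][N@+:7]1(CCN2C(=O)c3ccccc3C2=O)CCc2ccccc2C1.[Br-:5]`, N7-C4 forms and C4-Br5 breaks. The step is a halide displacement at carbon by a tertiary amine. Which groups stand on the reacting atoms? The substrate holds a six-membered nitrogen ring fused to a benzene ring, and a two-carbon chain joins the nitrogen of that ring to the nitrogen of a five-membered imide ring. Two carbonyl groups flank the imide nitrogen. The amine nitrogen is N7, which bears three carbon groups and no hydrogen. The allyl bromide contributes C4, a methylene carbon placed between Br5 and a vinyl group. The two changing bonds share C4. Both reactants are neutral as drawn. In the products, N7 bears four different carbon groups and a formal positive charge, and Br5 is a bromide anion. The drawn cation also has a defined configuration at N7.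

What does the saddle point look like? How long are the two changing bonds there, and how much bonding does each one retain or gain? The optimised structures have C4-Br5 of length 1.96 Å at the path's reactant end and 1.97 Å for N7-C4 and 2.59 Å for C4-Br5 at the saddle. For the new bond, the calculation also has an N7-C4 distance of 1.52 Å at the product end of the path. Lengths alone leave the bonding open, so the bond orders come next. Here, Wiberg bond orders and charges come from GFN2-xTB. The computed structure carries an N7-C4 bond order of 0.38 in the transition state beside a C4-Br5 bond order of 0.41. Which partner supplies electrons to the other? The substrate has given up charge at the saddle point, and the allyl bromide has taken up charge at the transition state.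

How high is the step in energy? The source of both energies and geometries is OrbMol v2 (a neural network potential). Counting starts at the two partners' complex, with gas-phase electronic energy, unless said otherwise. The calculation places this step at a barrier of 26.7 kcal/mol. The path was traced from a single starting conformer. The potential imitates ωB97M-V with def2-TZVPD.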